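How high is the barrier of the step `CO[C:5]1=[CH:7][C@@H:8](F)[C:1]1=O>>CO[C:5](/[CH:7]=[CH:8]/F)=[C:1]=O`, how long is C1-C8 at its transition state, and where on the path does that transition state lie?

The forecaster reasoned that opening the four-membered ring would release a good deal of energy and that forming a conjugated vinylketene would add to this, and it concluded that the step should be clearly exothermic.

As drawn, from left to right, this step is an electrocyclic ring opening of a cyclobutenone to a vinylketene.

The reactant is a four-membered ring of C1, C5, C7 and C8. C1 carries the carbonyl oxygen, C5 the methoxy group, C7 a hydrogen, and C8 a hydrogen and the fluorine. The product is an open chain in which C1 stands between C5 and the oxygen as the ketene carbon, while C8 with its fluorine forms the far end of the chain. Across C7-C8 the fluorine is drawn trans to C5. As drawn, C1-C8 breaks, C1-C5 and C7-C8 each rise to a double bond, and C5-C7 drops to a single bond.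

The forecaster reasoned that the fluorine would rotate outward as the ring opened. It argued that a substituent with lone pairs should prefer this sense, because its filled orbitals would avoid the developing density of the breaking bond, and that the barrier should sit below that of the parent ring. It reasoned that the methoxy group would slightly stabilize the reactant through conjugation with the carbonyl (a mistaken premise, since a methoxy group on C5 donates into the C5-C7 double bond and not into the carbonyl), and that this should partly offset the fluorine effect. The forecaster judged the height of the barrier by weighing these effects against the energy released on opening. At the transition state it pictured the breaking bond stretched well beyond a single bond. It expected the termini to have rotated only in part, and it expected the new double bond and the ketene to be still developing. The forecaster concluded that the transition state should be central along the path.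

Now the calculation. The saddle point of this step has a single imaginary frequency of 481i cm-1. For the energies, unless something else is named, an energy here is an enthalpy at ωB97M-V/def2-TZVP on geometries from B3LYP-D3(BJ)/def2-SVP in the gas phase, and a barrier is counted from the reactant at its lowest located minimum. As to the height of that saddle point, the barrier in enthalpy above the reactant at its lowest located minimum in the gas phase, always with the saddle point and the minima on both sides as optimised at B3LYP-D3(BJ)/def2-SVP, comes to 26.0 kcal/mol at B3LYP-D3(BJ)/def2-SVP, 30.1 kcal/mol at M06-2X/def2-TZVP, 29.4 kcal/mol at PBE0-D3(BJ)/def2-SVP, 30.7 kcal/mol at ωB97X-D/def2-TZVP and 30.6 kcal/mol at ωB97M-V/def2-TZVP. The blind forecast of 26.0 kcal/mol for the barrier in enthalpy above the reactant at its lowest located minimum at ωB97M-V/def2-TZVP//B3LYP-D3(BJ)/def2-SVP in the gas phase was 4.6 kcal/mol too low. Between the two sides of the step, the calculation then has a reaction energy of 14.1 kcal/mol in enthalpy between the separate, relaxed molecules of the two sides at ωB97M-V/def2-TZVP//B3LYP-D3(BJ)/def2-SVP in the gas phase. The blind forecast that the step would be clearly exothermic does not hold at this level: the step is endothermic.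

The optimised structures place the breaking bond as follows: C1-C8 measuring 1.56 Å at the reactant end of the path, then C1-C8 measuring 2.19 Å at the transition state. The forecast of 2.12 Å for C1-C8 was 0.07 Å too short, which counts as a hit.

How far have the bonds come at that point? Here bond orders are Wiberg bond orders in the IAO basis and charges are IAO charges, at B3LYP-D3(BJ)/def2-SVP. The saddle point has a C1-C8 bond order of 0.36 at the transition state, and C1-C8 has made 64% of its change in bond order. The three other bonds in play stand at a C1-C5 bond order of 1.29, a C7-C8 bond order of 1.38 and a C5-C7 bond order of 1.33. At one end of the breaking bond the calculation has a charge of 0.32 e on C1 at the reactant end of the path and a charge of 0.30 e on C1 at the transition state. At the other end it has a charge of 0.14 e on C8 at the reactant end of the path and a charge of 0.10 e on C8 at the transition state. Along the path the bonds change in one stage. The blind forecast that the transition state would be central does not hold: the transition state is late.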